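In `C=C(O)[NH:4][CH:3]=[C:9]=N>>[H]/N=[CH:9]/[CH:3]=[N:4]/C(=C)O` the bond to make is C9-H4 and the bond to break is N4-H4. What changes in this step is this: a carbon-hydrogen bond forms, a hydrogen-nitrogen bond breaks, a carbon-nitrogen single bond becomes a double bond and a carbon-carbon double bond becomes a single bond; the class of this step holds steps that start from one molecule, taken from a public data set and computed anew, that share one pattern of such changes with it. Of a structure only the changing bonds, and which of them have an atom in common, decide on membership; 7 non-hydrogen atoms is the largest member's size.

What is the reactant? It is a single open chain, neutral as drawn, with no ring and no formal charge on any atom.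

Which groups sit at the reacting atoms? N4 carries H4 and links two carbons: C3 and a vinyl carbon. That vinyl carbon bears a hydroxy group and a double bond to a terminal methylene group. C3 carries one hydrogen and a double bond to C9. C9 carries no hydrogen and has a second double bond, to a terminal nitrogen with a hydrogen of its own, which gives a cumulated chain from C3 through C9 to that nitrogen.

Where does H4 go? It passes from N4 to C9, two atoms that are both bonded to C3. At the saddle point N4, C3, C9 and H4 form a ring of four atoms.

What is new in the product? C3-N4 rises to a double bond and C3-C9 drops to a single bond. C9 now bears the former H4, and N4 now bears no hydrogen.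

Counted from the minimum at the reactant end of the path: electronic energies, gas phase, geometries from B3LYP-D3(BJ)/def2-SVP throughout.

From B3LYP/def2-SVP to B3LYP-D3(BJ)/def2-SVP this step's barrier goes from 53.6 kcal/mol to 53.5 kcal/mol: by -0.1 kcal/mol. Over 54 steps of the class, computed alike, that change has a median of 0.0 kcal/mol; its middle eight tenths run from -0.2 kcal/mol to +0.1 kcal/mol: this step lies inside that span. The class's median move, 0.0 kcal/mol, is small: what counts on a next step of this class computed alike is the allowance: the barrier at B3LYP/def2-SVP with the median added came within 0.2 kcal/mol of the barrier at B3LYP-D3(BJ)/def2-SVP in eight of ten or more of these steps. This step's own barriers, 53.6 kcal/mol at B3LYP/def2-SVP and 53.5 kcal/mol at B3LYP-D3(BJ)/def2-SVP, differ by 0.1 kcal/mol; adding the median gives 53.6 kcal/mol and leaves 0.1 kcal/mol: within the allowance. This step is itself among the 54 steps counted.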